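Notes to self on `CC(=O)N/[CH:7]=[CH:1]\[O:2][CH2:4][CH:6]=[CH2:5]>>CC(=O)N[C@@H:7]([CH2:5][CH:6]=[CH2:4])[CH:1]=[O:2]`. Start with what sits where in the reactant `CC(=O)N/[CH:7]=[CH:1]\[O:2][CH2:4][CH:6]=[CH2:5]`. C7 carries the nitrogen of the acetamido group and is double-bonded to C1. C1 carries the ether oxygen O2, and O2 carries the allyl chain through C4, with C6 in the middle and C5 as the terminal methylene. In the product `CC(=O)N[C@@H:7]([CH2:5][CH:6]=[CH2:4])[CH:1]=[O:2]` the acetamido group still sits on C7, now a stereocentre next to an aldehyde.

Bond changes as drawn: C7-C5 forms and O2-C4 breaks. C1-O2 rises to a double bond, and so does C4-C6. C7-C1 drops to a single bond, and so does C6-C5. The reacting atoms form a ring of six atoms at the transition state, and its shape here is boat.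

What would one say without a computer? The forecaster reasoned that the double bond with both nitrogen and oxygen on it would be stabilised in the reactant, and that this stabilisation would be lost in the product. It therefore expected a weaker driving force than for the unsubstituted allyl vinyl ether. For the barrier, the forecaster assumed a demanding climb for the parent chair path. It thought that the nitrogen substituent on C7 would not help and might slightly hinder. A boat penalty was expected on top, and the forecaster judged that the penalty would be reduced because the acetamido group would sit pseudo-axial in a chair.

Convention before any energy: barriers are counted from the reactant at its lowest located minimum; unless something else is named they are given in electronic energy, in the gas phase, at ωB97M-V/def2-TZVP//B3LYP-D3(BJ)/def2-SVP. For this saddle point the calculation finds a 33.9 kcal/mol barrier in electronic energy above the reactant at its lowest located minimum at ωB97M-V/def2-TZVP//B3LYP-D3(BJ)/def2-SVP in the gas phase. On the climb: the blind forecast of 33.0 kcal/mol for the barrier in electronic energy above the reactant at its lowest located minimum at ωB97M-V/def2-TZVP//B3LYP-D3(BJ)/def2-SVP in the gas phase lies 0.9 kcal/mol under the calculated value and counts as a hit. The blind forecast of -14.0 kcal/mol for the reaction energy in electronic energy between the separate, relaxed molecules of the two sides at ωB97M-V/def2-TZVP//B3LYP-D3(BJ)/def2-SVP in the gas phase lies 4.4 kcal/mol over the calculated value.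

Now the other kinds of energy for the same saddle point. With zero-point energy included there is a 32.4 kcal/mol barrier in electronic energy with zero-point energy above the reactant at its lowest located minimum at ωB97M-V/def2-TZVP//B3LYP-D3(BJ)/def2-SVP in the gas phase. The enthalpy of activation is the enthalpy of the transition state minus that of the reactant, thermal terms and zero-point energy included. As for that step, going from electronic energy to enthalpy at B3LYP-D3(BJ)/def2-SVP in the gas phase lowers the barrier, counted from the reactant at its lowest located minimum, by 1.9 kcal/mol. The harmonic free energy comes out as a 33.5 kcal/mol barrier in free energy (harmonic, 1 atm) above the reactant at its lowest located minimum at ωB97M-V/def2-TZVP//B3LYP-D3(BJ)/def2-SVP in the gas phase. Treating the low modes separately and changing the standard state leaves a 33.1 kcal/mol barrier in free energy (low modes after Grimme, 1 M) above the reactant at its lowest located minimum at ωB97M-V/def2-TZVP//B3LYP-D3(BJ)/def2-SVP in the gas phase.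

Last, the starting point of the count. Counting from the other available zero yields a 34.1 kcal/mol barrier in electronic energy above the minimum at the reactant end of the path at ωB97M-V/def2-TZVP//B3LYP-D3(BJ)/def2-SVP in the gas phase.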